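Exam question: how high is the barrier of this step, and what does that number depend on?

In the reaction `FC(c1cc(CN(c2ccc(cc2)C#N)n2cnnc2)cc[c:9]1[O-:1])(F)F.C[CH2:5][Br:8]>>n1ncn(N(Cc2cc[c:9](c(c2)C(F)(F)F)[O:1][CH2:5]C)c2ccc(cc2)C#N)c1.[Br-:8]`, O1 carries the formal negative charge and sits on the ring carbon C9, and the ring carbon next to C9 bears the trifluoromethyl group. Across the ring from C9 stands a methylene group joined to a nitrogen. That nitrogen bears a benzene ring with a cyano group and a five-membered triazole ring. On the other partner, C5 is a methylene carbon that bears a methyl group and Br8. One bond forms, O1-C5, and one breaks, C5-Br8. In the product, Br8 stands alone as bromide.

As drawn, the step is an SN2 attack on an alkyl halide by an aryloxide.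

How high does the saddle point lie? In which kind of energy is the figure given, and from which zero?

For the figures of this answer, values are gas-phase electronic energy, counted from the separate molecules, unless said otherwise. The energies and structures rest on OrbMol v2, which is a neural network potential. The computation returns a 7.9 kcal/mol barrier in electronic energy above the separated molecules. The path started from a single starting conformer.

The next question is the kind of energy. In the treatment of low modes after Grimme, each vibration's entropy lies between that of a harmonic oscillator and that of a free rotor, the softer the vibration the closer to the rotor, while zero-point energy and enthalpy stay harmonic. On this step, on the scale of free energy (low modes treated after Grimme, at 298 K and 1 atm), the barrier from the separate molecules lies 13.3 kcal/mol higher than in electronic energy. Computed with that treatment, this step has a 21.2 kcal/mol barrier in free energy above the separated molecules.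

Does the count begin at the separated molecules, or at the pair that they form? From the two partners' complex the electronic barrier is 9.2 kcal/mol higher than from the separated molecules. The computed figure on that second count is a 17.1 kcal/mol barrier in electronic energy above the complex of both partners. Beside it, the calculation places an 18.9 kcal/mol barrier in free energy above the complex of the two partners. The potential imitates ωB97M-V with def2-TZVPD.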